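`C[N+:7](C)([CH2:2][CH3:8])[CH-:6][c:4]1ccc(Cl)cc1`

Start at C6, class. It carries the formal negative charge and one hydrogen, and it is bonded to C4 of a chlorinated benzene ring and to N7. N7 carries the formal positive charge, two methyl groups and an ethyl group. In that ethyl group, C2 sits on the nitrogen, and the end carbon C8 bears H8 among its hydrogens.

Here is the step as drawn: `C[N+:7](C)([CH2:2][CH3:8])[CH-:6][c:4]1ccc(Cl)cc1>>[CH2:8]=[CH2:2].C[N:7](C)[CH2:6][c:4]1ccc(Cl)cc1`.

Now read across the arrow. H8 moves between carbons: H8-C6 forms and H8-C8 breaks. C2-N7 breaks as well, and C8-C2 rises to a double bond. The step drawn here, read from left to right, is an alpha',beta elimination of a free ammonium ylide over five centres, the ylide carbon taking the beta hydrogen, giving an alkene and a tertiary amine.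

How high is this step? Which energy do you mean when you say barrier, and from which point do you count it? One saddle point carries several correct numbers, so let us take them in turn.

What follows is electronic energy at ωB97M-V/def2-TZVP on geometries from B3LYP-D3(BJ)/def2-SVP in the gas phase wherever nothing else is named, with each barrier counted from the reactant at its lowest located minimum.

Which number comes first? The bare electronic energy: the calculation gives the step an 18.7 kcal/mol barrier in electronic energy above the reactant at its lowest located minimum at ωB97M-V/def2-TZVP//B3LYP-D3(BJ)/def2-SVP in the gas phase.

What happens when zero-point energy comes in? The saddle point then sits at a 15.3 kcal/mol barrier in electronic energy with zero-point energy above the reactant at its lowest located minimum at ωB97M-V/def2-TZVP//B3LYP-D3(BJ)/def2-SVP in the gas phase.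

And enthalpy? The enthalpy of activation is the difference in enthalpy between the transition state and the reactant, the heat taken up at constant pressure in reaching the saddle point. On that scale the step has a 15.1 kcal/mol barrier in enthalpy above the reactant at its lowest located minimum at ωB97M-V/def2-TZVP//B3LYP-D3(BJ)/def2-SVP in the gas phase.

Free energy comes next, and the computed figure is a 15.7 kcal/mol barrier in free energy (harmonic, 1 atm) above the reactant at its lowest located minimum at ωB97M-V/def2-TZVP//B3LYP-D3(BJ)/def2-SVP in the gas phase. Now treat the low modes differently: the step carries a 15.4 kcal/mol barrier in free energy (low modes after Grimme, 1 atm) above the reactant at its lowest located minimum at ωB97M-V/def2-TZVP//B3LYP-D3(BJ)/def2-SVP in the gas phase. Seen as a shift, going from electronic energy to free energy (low modes after Grimme, 1 atm) at B3LYP-D3(BJ)/def2-SVP in the gas phase lowers the barrier, counted from the reactant at its lowest located minimum, by 3.3 kcal/mol.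

What about the standard state? Change it, and the harmonic treatment has a 15.7 kcal/mol barrier in free energy (harmonic, 1 M) above the reactant at its lowest located minimum at ωB97M-V/def2-TZVP//B3LYP-D3(BJ)/def2-SVP in the gas phase. The treatment after Grimme then has a 15.4 kcal/mol barrier in free energy (low modes after Grimme, 1 M) above the reactant at its lowest located minimum at ωB97M-V/def2-TZVP//B3LYP-D3(BJ)/def2-SVP in the gas phase.

From where do you count? One molecule stands on the left of the arrow, so your zero belongs to that molecule. The minimum at the reactant end of the path is a starting point of its own, and from it you count an 18.7 kcal/mol barrier in electronic energy above the minimum at the reactant end of the path at ωB97M-V/def2-TZVP//B3LYP-D3(BJ)/def2-SVP in the gas phase.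

Where does the step lead? It ends at a reaction energy of -31.9 kcal/mol in electronic energy between the minima at the two ends of the path at ωB97M-V/def2-TZVP//B3LYP-D3(BJ)/def2-SVP in the gas phase. You can also quote a reaction energy of -31.2 kcal/mol in electronic energy between the minima at the two ends of the path at B3LYP-D3(BJ)/def2-SVP in the gas phase.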